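`[CH:4]#[N+:7][NH-:3].CC(=O)OC[C:8]1=[CH:1]CCC1`

What happens to this reaction when the acetoxymethyl group on C8 is swapped for a nitro group?

Start with the ring of five atoms in which the bonds change: C4, N7 and N3 come from `C#[N+][NH-]`, and C1 and C8 are the two ends of the carbon-carbon double bond in the second molecule. In the acetoxymethyl member that molecule is `CC(=O)OCC1=CCCC1`, and the step is drawn as `[CH:4]#[N+:7][NH-:3].CC(=O)OC[C:8]1=[CH:1]CCC1>>CC(=O)OC[C@@:8]12CCC[C@@H:1]1[CH:4]=[N:7][NH:3]2`. Two bonds form, C4-C1 and N3-C8, while C1-C8 drops to a single bond and C4-N7 drops from a triple to a double bond. The nitro member starts from the same `C#[N+][NH-]` and from `O=[N+]([O-])C1=CCCC1`.

The group that varies sits on C8, an atom that gains a bond in this step, and C1 is its neighbour in the ring. In the nitro member the nitrogen of the group is bonded straight to C8. In the acetoxymethyl member a methylene carbon stands between C8 and the ester oxygen.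

Three questions are open. How high is each barrier? How far has each new bond come at the transition state, and how evenly? What charge sits on C4, N3, C1 and C8?

For the energies, the level is ωB97M-V/def2-TZVP//B3LYP-D3(BJ)/def2-SVP in the gas phase, the energies are given in electronic energy and a barrier is counted from the separated molecules, unless something else is named. On the barrier, going from the acetoxymethyl member to the nitro member lowers the barrier in electronic energy above the separated molecules at ωB97M-V/def2-TZVP//B3LYP-D3(BJ)/def2-SVP in the gas phase by 3.0 kcal/mol, from 5.7 kcal/mol to 2.7 kcal/mol. The geometry's own level gives a second pair: the barrier in electronic energy above the separated molecules at B3LYP-D3(BJ)/def2-SVP in the gas phase for the nitro member, -1.3 kcal/mol, is lower than that for the acetoxymethyl member, 0.5 kcal/mol.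

Next come the two transition states, side by side. For what follows, the bond orders are of Wiberg's kind, in the IAO basis and the charges are IAO charges, at B3LYP-D3(BJ)/def2-SVP. How far have the two new bonds come? The mean share of their change in bond order that the two forming bonds have made at the transition state of the acetoxymethyl member, 25%, and that at the transition state of the nitro member, 22%, are about the same, and the transition state is early in both members. Looking inside one member, C4-C1 and N3-C8 are about equally far along at the transition state of the acetoxymethyl member. How evenly do the bonds change? The synchronicity at the transition state of the nitro member, 0.71, is smaller than that at the transition state of the acetoxymethyl member, 0.91. And where does the step end? The reaction energy in electronic energy between the separate, relaxed molecules of the two sides at ωB97M-V/def2-TZVP//B3LYP-D3(BJ)/def2-SVP in the gas phase for the nitro member, -73.6 kcal/mol, is lower than that for the acetoxymethyl member, -72.2 kcal/mol.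

Now the atoms of the new bonds, starting at C8, the carbon that bears the group. The charge on C8 at the transition state of the acetoxymethyl member, -0.01 e, is more negative than that at the transition state of the nitro member, 0.02 e. Its partner in the new bond is N3, and the charge on N3 at the transition state of the nitro member, -0.34 e, is more positive than that at the transition state of the acetoxymethyl member, -0.37 e. Then comes the other new bond, C4-C1: the charge on C4 at the transition state of the acetoxymethyl member, -0.17 e, is more negative than that at the transition state of the nitro member, -0.12 e, and the charge on C1 at the transition state of the acetoxymethyl member, -0.16 e, is more negative than that at the transition state of the nitro member, -0.12 e.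

Does the barrier go along with the charge on C1?

In this pair the lower barrier in electronic energy above the separated molecules at ωB97M-V/def2-TZVP//B3LYP-D3(BJ)/def2-SVP in the gas phase goes with the less negative charge on C1 at the transition state.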